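`C[B:4](C)[O:3][CH:8]=[CH2:6].FC(F)[CH:2]=[O:5]`

Two methyl groups sit on boron B4 of `[CH2:6]=[CH:8][O:3][B:4](C)C`, and the oxygen O3 bonded to that boron also carries a vinyl group, in which C8 is doubly bonded to the methylene end C6. In `[O:5]=[CH:2]C(F)F` the carbonyl carbon C2 bears one hydrogen and a difluoromethyl group, and O5 is its carbonyl oxygen. The step as drawn, with its labels, is `C[B:4](C)[O:3][CH:8]=[CH2:6].FC(F)[CH:2]=[O:5]>>C[B:4](C)[O:5][C@@H:2](C(F)F)[CH2:6][CH:8]=[O:3]`. The step drawn here, read from left to right, is an aldol addition of a boron enolate to an aldehyde over a ring of six in which boron passes from the enolate's oxygen to the aldehyde's.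

The two molecules of the left side give a single molecule on the right, `C[B:4](C)[O:5][C@H:2]([CH2:6][CH:8]=[O:3])C(F)F`. No formal charge is drawn on either side, and no drawn molecule contains a ring. C6-C2 is a new bond, linking the methylene end to the former carbonyl carbon, and B4-O5 is a new bond, linking boron to the oxygen of the aldehyde. O3-B4 is lost. C8-O3 rises to a double bond, C6-C8 drops to a single bond, and O5-C2 drops to a single bond. In the product, C8 and O3 make up an aldehyde group, and C6 is a methylene carbon between C8 and C2. C2 bears four different groups, namely hydrogen, difluoromethyl, O5 and C6, and the drawing gives this carbon one defined configuration.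

Each reaction energy is taken between the separate, relaxed molecules of the two sides; the energies are electronic, in the gas phase; both levels are run on one set of geometries, from B3LYP-D3(BJ)/def2-SVP. From B3LYP/def2-SVP to B3LYP-D3(BJ)/def2-SVP this step's reaction energy goes from -31.3 kcal/mol to -37.0 kcal/mol, a shift of -5.7 kcal/mol. Within the class, over 70 counted steps, the shift has its median at -5.9 kcal/mol; -7.6 kcal/mol to -2.6 kcal/mol holds eight of ten; this step, not one of those counted, lies inside that span. As to a further step of the class, the estimate of the reaction energy at B3LYP-D3(BJ)/def2-SVP is the value at B3LYP/def2-SVP less 5.9 kcal/mol, give or take 3.3 kcal/mol (how far that span reaches from its median); it is the shift's spread that the margin measures: how near either level comes to the true value is another matter; the margin, 3.3 kcal/mol, is more than half of the median's 5.9 kcal/mol: the rule tells which way the reaction energy shifts rather than by how much. On this step: -31.3 kcal/mol less 5.9 kcal/mol gives -37.2 kcal/mol, against -37.0 kcal/mol at B3LYP-D3(BJ)/def2-SVP; the two values lie 0.2 kcal/mol apart, inside the margin; without the median shift the two values lie 5.7 kcal/mol apart.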